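Look at `[N:9]1=[CH:4][O:2][CH2:5][CH2:1]1` beside `[O:2]=[CH2:5]` and `[N+:9](=[CH-:4])=[CH2:1]`, and ask what a forecaster would think on seeing nothing else. The forecaster thought at once of a dipolar cycloaddition run backwards. The drawn reactant is a ring of five atoms. Between reactant and products, C4-O2 breaks and C5-C1 breaks, and the ring atoms are shared out between two products.

How would you get a barrier out of that with no computer? The forecaster reasoned that two sigma bonds would be paid for, with only a carbonyl pi bond and the pi system of an unstabilised dipole in return. It also reasoned that the conjugation of O2 with the double bond between C4 and N9 would be given up. The cleavage was therefore expected to cost a great deal of energy. For the back reaction the forecaster assumed a very reactive dipole, so that direction should need only a small climb. The forward barrier was then guessed by stacking that climb upon the expected reaction energy.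

What about the look of the transition state? The forecaster argued that so costly a step should have a late saddle point with both breaking bonds strongly stretched. For the two lengths the forecaster pictured the addition. It thought that C1 would act as the nucleophilic carbon of the dipole toward the carbonyl carbon C5. The contact C5-C1 was therefore expected to be the tighter of the two. For C4-O2 the forecaster reasoned that carbon-oxygen contacts should run short by nature, but it thought that an early addition would leave this one long. It therefore guessed the greater distance for C4-O2.

The energies at ωB97X-D3/def2-TZVP are electronic energies in the gas phase, each side as the set optimised it, the molecules of a side together as one complex: the energies and the saddle point come from the data set of Grambow, Pattanaik and Green, which checked that the motion of the imaginary mode fits the bonds that change and reports no path followed down from the saddle point. Ours, at B3LYP-D3(BJ)/def2-SVP on the set's geometries, are the bond orders (Wiberg, IAO basis), the IAO charges and any energy named at that level.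

Take the geometry before anything else, bond by bond. The optimised ring has C4-O2 measuring 1.35 Å in the reactant, and the saddle point has C4-O2 measuring 2.35 Å at the transition state. On that distance, the forecast of 2.45 Å for C4-O2 was 0.10 Å too long, which counts as a hit. And the carbon-carbon bond? You find C5-C1 measuring 1.54 Å in the reactant, against C5-C1 measuring 2.24 Å at the transition state. The forecast of 2.30 Å for C5-C1 was 0.06 Å too long, which counts as a hit.

How far has each bond come by its bond order? In the calculation C4-O2 has made 85% of its change in bond order, and C5-C1 has made 67% of its change in bond order. The neighbouring bonds of the ring show a C5-O2 bond order of 1.67 and a C1-N9 bond order of 1.30. You can also follow the oxygen by its charge: there is -0.35 e on O2 in the reactant and -0.45 e on O2 at the transition state. Averaging gives you one figure to keep in mind: on average the two breaking bonds stand at 76% of their change in bond order. As for where the saddle point lies, the blind forecast that the transition state would be late holds: the saddle point is late.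

Now the energies. What does the cleavage cost? The computed answer is a reaction energy of 70.8 kcal/mol. For the way back there is a reverse barrier of 9.9 kcal/mol above the products' complex. The forward climb comes out as an 80.7 kcal/mol barrier above the reactant. Set against this figure, the blind forecast of 76.0 kcal/mol for the barrier was 4.7 kcal/mol too low.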